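On the six-membered ring of `[O-:4][N+:3]1=[CH:9]CCCC1`, C9 carries one hydrogen and one ring methylene group, and its remaining neighbour is N3, joined to it by a double bond. N3 bears the formal positive charge, is linked to a second ring methylene group and carries O4. O4 bears the formal negative charge and has N3 as its only neighbour. In `[N:6]#[C:2]C1OCCO1`, the cyano carbon C2 is attached to a ring carbon that carries one hydrogen and stands between the two oxygen atoms of a five-membered ring. C2 is joined by a triple bond to N6, and N6 has C2 as its only neighbour. The whole change as drawn is `C1CC[CH:9]=[N+:3]([O-:4])C1.C1COC([C:2]#[N:6])O1>>C1CC[C@H:9]2[N:3](C1)[O:4][C:2](C1OCCO1)=[N:6]2`. As drawn, from left to right, this step is a 1,3-dipolar cycloaddition of a nitrone to a cyano group.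

Each new bond joins an end of the chain C9, N3, O4 to an atom of the cyano group: C9 with N6, and O4 with C2. Two bonds form, C9-N6 and O4-C2, and the atoms C9, N3, O4, C2 and N6 make up a new ring of five atoms, fused to the six-membered ring through C9 and N3. C9-N3 drops to a single bond. In the product as drawn, N6-C2 is a double bond, and the five-membered ring with its two oxygen atoms stays on C2.

The setting, unless another is named: electronic energy, B3LYP-D3(BJ)/def2-SVP, the gas phase, with a barrier measured from the complex of the two partners. Charges are IAO charges and bond orders are Wiberg bond orders in the IAO basis. The distances to follow are those of C9-N6 and O4-C2. The point at 23% of the stretch of the path in which the bonds change has an electronic energy at B3LYP-D3(BJ)/def2-SVP in the gas phase of 6.7 kcal/mol above the complex of the two partners, with 2.49 Å for C9-N6 (bond order 0.08), 2.24 Å for O4-C2 (0.14).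

Where does the transition state lie? The transition state is reached at 57% of the stretch of the path in which the bonds change. What lengths and bond orders do C9-N6 and O4-C2 have at that place? The point at 57% of the stretch of the path in which the bonds change has an electronic energy at B3LYP-D3(BJ)/def2-SVP in the gas phase of 12.8 kcal/mol above the complex of the two partners, with 2.13 Å for C9-N6 (bond order 0.34), 1.81 Å for O4-C2 (0.47). How high does the transition state stand? The calculation gives a barrier of 12.8 kcal/mol above the complex of the two partners, in electronic energy at B3LYP-D3(BJ)/def2-SVP in the gas phase, alongside a barrier of 13.7 kcal/mol above the complex of the two partners, in electronic energy at ωB97M-V/def2-TZVP//B3LYP-D3(BJ)/def2-SVP in the gas phase. How far have the forming bonds come at the transition state? Early or late is judged here by the bond orders: on average the two forming bonds have come 39% of their way at the transition state (early under 40%, late over 60%), which makes it early; the place on the way, in per cent of the stretch, is a second measure. Along the path the bonds change in one stage.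

C9-N6 and O4-C2 are the bonds to read again, now at the close of the stretch. The point at 100% of the stretch of the path in which the bonds change has an electronic energy at B3LYP-D3(BJ)/def2-SVP in the gas phase of 11.5 kcal/mol below the complex of the two partners, with 1.56 Å for C9-N6 (bond order 0.91), 1.39 Å for O4-C2 (1.01). At 100% of that stretch the path is not yet at its end: the energy there lies 7.0 kcal/mol above the minimum at the product end of the path. Computed for this step is a reaction energy of -18.5 kcal/mol between the minima at the two ends of the path, in electronic energy at B3LYP-D3(BJ)/def2-SVP in the gas phase.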